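What barrier and what transition state belong to the step `c1ccc(-[n:9]2[n:8][n:2][c:6](-c3ccoc3)[n:5]2)cc1>>c1ccc([N-:9][N+:5]#[C:6]c2ccoc2)cc1.[N:8]#[N:2]`?

The forecaster could see the structures, the bonds that change, the level, the medium and the question, and it could see no number of the calculation. The step drawn here, read from left to right, is a loss of dinitrogen from a 2,5-disubstituted tetrazole to a nitrile imine.

A five-membered ring runs through N9, N8, N2, C6 and N5, and it holds four nitrogen atoms and one carbon atom. The phenyl group sits on N9 and the furyl group sits on C6. Bonds C6-N2 and N9-N8 break, so N8 and N2 leave as dinitrogen. What stays behind is a chain of N9, N5 and C6, with the phenyl group at one end and the furyl group at the other. In the product N9 carries a formal negative charge, N5 carries a formal positive charge, and N5 is triply bonded to C6.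

The forecaster reasoned that breaking two bonds of this ring would cost a great deal. It thought the nitrile imine a costly product as well. The forecaster argued that the dinitrogen formed would pay back that price only in part. The forecaster inferred the height of the barrier from that balance. The forecaster expected the product pair to lie above the reactant in enthalpy. It reasoned that the transition state should therefore resemble the products with both breaking bonds considerably stretched. The forecaster thought the phenyl group on N9 would spread the negative charge developing there and help N9-N8 to lengthen. The forecaster reasoned that the furyl group on C6 would conjugate with the developing carbon-nitrogen triple bond. It expected the central nitrogen-nitrogen bond to contract toward a triple bond. The forecaster expected C6-N2 to stretch further than N9-N8 because it thought the carbon-nitrogen bond the weaker and the more polarisable one, but it was mistaken about the strength, since the nitrogen-nitrogen bond is the weaker of the two. The forecaster concluded that the transition state would be late.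

The energies come first. Energies are given in enthalpy at M06-2X/def2-TZVP//B3LYP-D3(BJ)/def2-SVP in the gas phase, unless something else is named, and a barrier is counted from the minimum at the reactant end of the path. Between the two ends of the path the calculation has a 14.7 kcal/mol reaction energy in enthalpy between the minima at the two ends of the path at M06-2X/def2-TZVP//B3LYP-D3(BJ)/def2-SVP in the gas phase. For the climb itself, the barrier in enthalpy above the minimum at the reactant end of the path in the gas phase, always with the saddle point and the minima on both sides as optimised at B3LYP-D3(BJ)/def2-SVP, comes to 36.0 kcal/mol at B3LYP-D3(BJ)/def2-SVP, 35.3 kcal/mol at B3LYP-D3(BJ)/6-31G(d), 44.7 kcal/mol at PBE0-D3(BJ)/def2-SVP, 44.5 kcal/mol at ωB97M-V/def2-TZVP and 42.9 kcal/mol at M06-2X/def2-TZVP. The blind forecast of 41.0 kcal/mol for the barrier in enthalpy above the minimum at the reactant end of the path at M06-2X/def2-TZVP//B3LYP-D3(BJ)/def2-SVP in the gas phase was 1.9 kcal/mol too low, which counts as a hit.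

Solvent comes next. Going from the gas phase to a conductor-like polarizable continuum model of acetonitrile at B3LYP-D3(BJ)/def2-SVP, in electronic energy, raises the barrier, counted from the reactant at its lowest located minimum, by 1.2 kcal/mol. Going from the gas phase to the SMD (solvation model based on density) continuum model of acetonitrile at B3LYP-D3(BJ)/def2-SVP, in electronic energy, raises the barrier, counted from the reactant at its lowest located minimum, by 2.1 kcal/mol.

The geometry of the two breaking bonds is the next question. The optimised structures have C6-N2 at 1.37 Å at the reactant end of the path and C6-N2 at 1.79 Å at the transition state. The forecast of 2.05 Å for C6-N2 was 0.26 Å too long. For the second breaking bond the path runs from N9-N8 at 1.33 Å at the reactant end of the path to N9-N8 at 2.19 Å at the transition state. The forecast of 1.85 Å for N9-N8 was 0.34 Å too short.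

How far the bonds have come is the last question. Charges are IAO charges and bond orders are Wiberg bond orders in the IAO basis, at B3LYP-D3(BJ)/def2-SVP. Of the two breaking bonds, the bond order of C6-N2 at the transition state, 0.53, is larger than that of N9-N8, 0.30. Beside these stand a C6-N5 bond order of 1.85 at the transition state and an N8-N2 bond order of 2.52. The path runs in one stage, and along the path C6-N2 lags behind N9-N8. C6-N2 has made 60% of its change in bond order at the transition state, and N9-N8 has made 76% of its change in bond order. On average the two breaking bonds stand at 68% of their change in bond order. As to the position of the transition state on the path, the blind forecast that the transition state would be late holds: the transition state is late.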